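The forecaster judged the thing to watch in `CC[C@@:3](CC=O)([CH2:5]C)[S@@:9](C)=[O:7]>>CC/[C:3](CC=O)=[CH:5]\C.C[S:9][OH:7]` to be the fully substituted carbon C3 bearing S9. The step drawn here, read from left to right, is a sulfoxide syn elimination.

Let us read the drawing slowly before we go on. On the left, C3 carries four groups: S9, an ethyl group, the chain that ends in the aldehyde, and C5, the methylene of a second ethyl group. S9 bears a methyl group and O7, and H5 stands on C5. On the right, C3 and C5 share a double bond, S9 keeps its methyl group, and O7 carries the former H5. So H5-O7 forms, H5-C5 and C3-S9 break, C5-C3 rises to a double bond, and S9-O7 drops to a single bond.

Now we follow the forecaster's thinking. The forecaster reasoned that a tertiary carbon would weaken the carbon-sulfur bond. It reasoned that this weakness should put the barrier toward the lower end of its range. The forecaster expected the carbon-sulfur bond to be stretched well past its resting length at the saddle point. It reasoned that a bond to a tertiary centre breaks readily and that sulfur is large. The forecaster expected the hydrogen transfer to stand roughly midway, with the carbon-hydrogen bond stretched to match. The forecaster concluded that the carbon-sulfur bond would be largely broken by then. It concluded that the transfer would be only partway and the alkene partly formed, and that the whole would count as central.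

Now we turn to the saddle point that the calculation locates. The structure has a single imaginary frequency of 863i cm-1. We ask which of the drawn bonds stretch in that mode. H5-O7 makes up 55% of the stretching of the three forming and breaking bonds in the imaginary mode, H5-C5 makes up 44% of the stretching of the three forming and breaking bonds in the imaginary mode, and C3-S9 makes up 1% of the stretching of the three forming and breaking bonds in the imaginary mode. The optimised geometry also carries an angle H5-C5-C3-S9 of 5° at the transition state.

Next come the lengths, one bond at a time, and we begin with the carbon-sulfur bond. The calculation has C3-S9 measuring 1.91 Å at the reactant end of the path, and then C3-S9 measuring 2.53 Å at the transition state. The forecast of 2.35 Å for C3-S9 turned out 0.18 Å too short. The bond that gives up the hydrogen comes next, with H5-C5 measuring 1.10 Å at the reactant end of the path and then H5-C5 measuring 1.29 Å at the transition state. The forecast of 1.35 Å for H5-C5 turned out 0.06 Å too long, which counts as a hit. The new bond to oxygen completes the set, and along the path we meet H5-O7 measuring 1.32 Å and then H5-O7 measuring 0.98 Å at the product end of the path.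

We now want bond orders and charges, so we fix the terms on the board: by bond order is meant the Wiberg bond order in the IAO basis, by charge the IAO charge, at B3LYP-D3(BJ)/def2-SVP. In those terms the saddle point shows H5-O7 with a bond order of 0.37 at the transition state, H5-C5 with a bond order of 0.51 and C3-S9 with a bond order of 0.34. Between the alkene carbons the structure shows C5-C3 with a bond order of 1.30. The bond order of C3-S9 at the transition state, 0.34, is smaller than that of H5-C5, 0.51.

Where does the charge sit along the way? We set each atom beside itself. At the sulfur we have 1.00 e on S9 at the reactant end of the path and then 0.59 e on S9 at the transition state. At the oxygen we have -0.88 e on O7 at the reactant end of the path and then -0.70 e on O7 at the transition state. The migrating hydrogen has 0.14 e on H5 at the reactant end of the path and then 0.23 e on H5 at the transition state.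

How far has each bond travelled? Here H5-O7 stands at 45% of its change in bond order, H5-C5 stands at 48% of its change in bond order, and C3-S9 stands at 57% of its change in bond order. Across the set, on average the three forming and breaking bonds stand at 50% of their change in bond order, with a synchronicity of 0.93 at the transition state. The blind forecast that the transition state would be central holds: this is a central transition state. Along the path the bonds change in one stage, and at the transition state, H5-C5 and H5-O7 are about equally far along. Along the path H5-C5 and H5-O7 change together.

That leaves the energies, the last item on our board. The setting, unless another is named: electronic energy, ωB97M-V/def2-TZVP//B3LYP-D3(BJ)/def2-SVP, the gas phase, with a barrier measured from the reactant at its lowest located minimum. For the whole step we write down a reaction energy of 14.9 kcal/mol at ωB97M-V/def2-TZVP//B3LYP-D3(BJ)/def2-SVP in the gas phase, in electronic energy, between the separate, relaxed molecules of the two sides. The height of the saddle comes next. One set of structures, the saddle point and the minima on both sides as optimised at B3LYP-D3(BJ)/def2-SVP, gives a barrier in electronic energy above the reactant at its lowest located minimum in the gas phase of 20.9 kcal/mol at B3LYP-D3(BJ)/def2-SVP, 22.6 kcal/mol at B3LYP/6-31G(d), 24.2 kcal/mol at B3LYP-D3(BJ)/6-31G(d), 31.9 kcal/mol at M06-2X/def2-TZVP and 33.1 kcal/mol at ωB97M-V/def2-TZVP. The blind forecast of 27.0 kcal/mol for the barrier in electronic energy above the reactant at its lowest located minimum at ωB97M-V/def2-TZVP//B3LYP-D3(BJ)/def2-SVP in the gas phase turned out 6.1 kcal/mol too low.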